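In the azomethine ylide `C/[N+:9]([CH2-:7])=[CH:1]\[C:5](C)=O`, C1 carries a hydrogen and an acetyl group, joined through C5, while N9 carries a methyl group and C7 is a bare methylene end. The alkyne `CS[C:4]#[C:6]C` has a methylthio group on C4 and a methyl group on C6. Both alkyne carbons are substituted, and they differ in their groups, so the two ends of the ylide can meet the alkyne in two ways. One path, drawn as `C/[N+:9]([CH2-:7])=[CH:1]\[C:5](C)=O.CS[C:4]#[C:6]C>>CS[C:4]1=[C:6](C)[CH2:7][N:9](C)[C@@H:1]1[C:5](C)=O`, forms C1-C4 and C7-C6. In its product `CS[C:4]1=[C:6](C)[CH2:7][N:9](C)[C@@H:1]1[C:5](C)=O`, the methylthio-bearing carbon C4 is bonded to C1, the ring carbon that carries the acetyl group; this is the methylthio-bearing carbon at substituted carbon path. The other path, drawn as `C/[N+:9]([CH2-:7])=[CH:1]\[C:5](C)=O.CS[C:4]#[C:6]C>>CS[C:4]1=[C:6](C)[C@@H:1]([C:5](C)=O)[N:9](C)[CH2:7]1`, forms C1-C6 and C7-C4. In its product `CS[C:4]1=[C:6](C)[C@@H:1]([C:5](C)=O)[N:9](C)[CH2:7]1`, C4 is bonded to the methylene carbon C7; this is the methylthio-bearing carbon at unsubstituted carbon path. Either product is a five-membered ring with one nitrogen and one carbon-carbon double bond. Both transition states are s-cis: the non-reacting carbonyl group on C1 has its oxygen on the same side of its bond to C1 as the double bond C1-N9.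

The forecaster reasoned that the ylide would be electron-rich and that the acetyl group would drain density from C1. It reasoned that C7 would then be the nucleophilic end. It reasoned that negative charge should gather on the alkyne carbon that C7 left unbonded. The forecaster judged that sulfur would stabilize that charge on C4 and that the methyl group on C6 would only destabilize it. The forecaster expected that the path forming C7-C6 would have the lower barrier by a clear margin.

The level is ωB97M-V/def2-TZVP//B3LYP-D3(BJ)/def2-SVP in the gas phase, the energies are given in electronic energy and a barrier is counted from the separated molecules, unless something else is named. The blind forecast that the methylthio-bearing carbon at substituted carbon path would have the lower barrier does not hold: the barrier in electronic energy above the separated molecules at ωB97M-V/def2-TZVP//B3LYP-D3(BJ)/def2-SVP in the gas phase on the methylthio-bearing carbon at unsubstituted carbon path, 3.5 kcal/mol, is lower than that on the methylthio-bearing carbon at substituted carbon path, 6.2 kcal/mol. On the margin, the blind forecast of 2.5 kcal/mol for the gap by which the methylthio-bearing carbon at substituted carbon path would lie below the other, both barriers taken in electronic energy above the separated molecules at ωB97M-V/def2-TZVP//B3LYP-D3(BJ)/def2-SVP in the gas phase, came out 5.2 kcal/mol too large. The methylthio-bearing carbon at unsubstituted carbon path is favoured over the methylthio-bearing carbon at substituted carbon path, of the paths computed. Side by side, the barrier in electronic energy above the separated molecules at ωB97M-V/def2-TZVP//B3LYP-D3(BJ)/def2-SVP in the gas phase of the methylthio-bearing carbon at substituted carbon path lies 2.7 kcal/mol above that of the methylthio-bearing carbon at unsubstituted carbon path.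

How far along its path does each saddle point stand? The transition state is early in both paths. The next questions concern the bonds and atoms at those saddle points, and bond orders are Wiberg bond orders in the IAO basis and charges are IAO charges, at B3LYP-D3(BJ)/def2-SVP. The two paths are about the same in the mean share of their change in bond order that the two forming bonds have made, the charge on C1 and the charge on C7, all at the transition state. The paths part on the balance between their two forming bonds, C7-C4 with C1-C6 on one side and C7-C6 with C1-C4 on the other. The synchronicity at the transition state of the methylthio-bearing carbon at unsubstituted carbon path, 0.88, is larger than that at the transition state of the methylthio-bearing carbon at substituted carbon path, 0.76. The alkyne carbons come next. At the saddle point of the path forming C1-C4, the calculation places C4 with a charge of -0.26 e at the transition state of the methylthio-bearing carbon at substituted carbon path beside C6 with a charge of -0.07 e. The path forming C1-C6 has C4 with a charge of -0.26 e at the transition state of the methylthio-bearing carbon at unsubstituted carbon path and C6 with a charge of -0.08 e. The guess that negative charge would gather on the alkyne carbon that C7 left unbonded does not hold on this path, where C6 is still less negative than C4.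

Both paths run on to the rings drawn above. For these two products, the reaction energy in electronic energy between the separate, relaxed molecules of the two sides at ωB97M-V/def2-TZVP//B3LYP-D3(BJ)/def2-SVP in the gas phase on the methylthio-bearing carbon at unsubstituted carbon path, -75.4 kcal/mol, is higher than that on the methylthio-bearing carbon at substituted carbon path, -76.5 kcal/mol. Finally, the barrier in electronic energy above the separated molecules at B3LYP-D3(BJ)/def2-SVP in the gas phase on the methylthio-bearing carbon at unsubstituted carbon path, 0.4 kcal/mol, and that on the methylthio-bearing carbon at substituted carbon path, 1.4 kcal/mol, are about the same.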